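Take the reaction as drawn: `O=[C:7]=[CH:1]Cl.CCOC[CH:5]=[O:8]>>CCOC[C@@H:5]1[C@@H:1](Cl)[C:7](=O)[O:8]1`. What sits on the reacting atoms? Start with the ketene, `O=[C:7]=[CH:1]Cl`. C1 carries a chlorine and one hydrogen, and a double bond joins it to C7. C7 has a second double bond, to its own oxygen, and bears no hydrogen. Now look at the other partner, the aldehyde `CCOC[CH:5]=[O:8]`. Its carbon, C5, carries one hydrogen and a side chain, and O8 is the other end of its double bond. Go outward from C5 along that side chain and you meet a methylene carbon, then an ether oxygen, then an ethyl group.

What do you find on the other side of the arrow? The product is `CCOC[C@H:5]1[O:8][C:7](=O)[C@@H:1]1Cl`. Walk around its ring and you pass C5, C1, C7 and O8, then arrive back at C5. That ring of the product has four members: three carbons and one oxygen. C7 keeps its oxygen outside the ring as a carbonyl group, so the ring is a lactone. The chlorine stays on C1, and the side chain stays on C5. Both C1 and C5 now carry four different substituents, so the drawing marks a stereocentre at each.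

Which bonds have to change? C1-C5 forms. The new bond C7-O8 closes the ring. C1-C7 drops to a single bond, and C5-O8 drops to a single bond. Each partner gives two atoms to the ring, and no atom leaves, so the product holds every atom of both partners. The chlorine and the ether oxygen keep the bonds they have.

How high is the barrier to this change?

No structure was relaxed in a solvent: each number there rests on single points at the gas-phase geometries and is set against the gas phase; energies are electronic, at B3LYP-D3(BJ)/def2-SVP, the barrier counted from the complex of the two partners; 0.5 kcal/mol or less counts as about the same. For this saddle point the calculation finds a barrier of 19.4 kcal/mol in the gas phase. The conductor-like model lowers the barrier by 1.8 kcal/mol in acetonitrile and lowers it by 0.9 kcal/mol in toluene. SMD lowers the barrier by 2.7 kcal/mol in acetonitrile and lowers it by 1.5 kcal/mol in toluene. Between the conductor-like model and SMD the barrier differs most for acetonitrile: by 0.9 kcal/mol, SMD's being the lower. The charges are IAO charges. The labelled atoms are C1, the ketene carbon bearing the chlorine, C7, the ketene carbon bearing the oxygen, C5, the aldehyde carbon, and O8, the aldehyde oxygen; at these atoms C1-C5 and C7-O8 form, and C1-C7 and C5-O8 each drop to a single bond. The labelled atoms bear about as much charge, whatever its sign, at the transition state as at the reactant end of the path. In every 100 steps computed alike whose labelled atoms bear about as much charge, signs aside, at the transition state, acetonitrile in the conductor-like model lowers the barrier in 51, raises it in 16 and leaves it about the same in 33: this step belongs to the 51 with the lower barrier; in SMD acetonitrile lowers this step's barrier.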